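`NC(N)C[CH3:9].O=[C:2]=[O:5]`

In the ring of four reacting atoms at the saddle point, C9, C2, O5 and H9, which bonds change in the reaction `NC(N)C[CH3:9].O=[C:2]=[O:5]>>NC(N)C[CH2:9][C:2](=O)[OH:5]`? What changes in this step is this: a carbon-carbon bond forms, a hydrogen-oxygen bond forms, a carbon-hydrogen bond breaks and a carbon-oxygen double bond becomes a single bond; the class of this step holds steps that start from two molecules, taken from a public data set and computed anew, that share one pattern of such changes with it. Membership goes by the changing bonds and by which of them share an atom, not by what else the molecules bear; the largest member has 10 non-hydrogen atoms.

One molecule is a saturated chain of three carbons. Its end carbon C9 is a methyl carbon, bearing H9 and two further hydrogens. C9 is joined to a methylene carbon, and that methylene carbon is joined to the other end of the chain, a carbon bearing two amino groups and one hydrogen. The partner is carbon dioxide: its central carbon C2 carries O5 and a second oxygen, each by a double bond. Neither C2 nor O5 bears a hydrogen. On the side of the chain, C9-H9 breaks. C9-C2 forms and joins the two molecules into one chain of four carbons. O5-H9 forms, and C2-O5 drops to a single bond. The product ends in a carboxylic acid group: C9 is now a methylene carbon bearing C2, and C2 bears the hydroxyl oxygen O5, with the former H9 on it, and a doubly bonded oxygen.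

In this class two molecules meet at the saddle point; its barriers here are measured from the separated molecules, at B3LYP-D3(BJ)/def2-SVP, gas phase, on that level's own geometries and harmonic frequencies. The zero-point energy is the vibrational energy left at absolute zero; the saddle point's share less the starting point's is added to the electronic barrier. This step's barrier is 75.0 kcal/mol in electronic energy and 72.5 kcal/mol with zero-point energy: a correction of -2.5 kcal/mol. In the 86 steps counted for this class the median correction is -2.0 kcal/mol, four in five from -2.9 kcal/mol to -1.0 kcal/mol; this step's correction lies inside that range. The rule to carry over: electronic barrier less 2.0 kcal/mol gives the barrier with zero-point energy, within 1.0 kcal/mol for at least four in five counted steps. On this step the rule predicts 73.0 kcal/mol, the calculation finds 72.5 kcal/mol, 0.5 kcal/mol away, inside the margin.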